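In the reaction `C[S@@:1]([CH2:9][C:3](OC(F)(F)F)=[CH2:2])=[O:6]>>C[S:1][O:6][CH2:2][C:3](OC(F)(F)F)=[CH2:9]`, the sulfur atom S1 carries a methyl group, the oxygen O6 and the methylene carbon C9, and the drawing gives S1 a defined configuration. The step drawn here, read from left to right, is a [2,3]-sigmatropic rearrangement of an allylic sulfoxide or selenoxide (the Mislow-Evans type). The reactant is a neutral open-chain molecule whose allyl unit consists of the carbon atoms C9, C3 and C2. C9 bears two hydrogens and joins S1 to C3. C3 is the inner carbon of the alkene and carries a trifluoromethoxy group through that group's ether oxygen. C2 is the terminal methylene carbon of the alkene and bears two hydrogens. O6 is bonded to S1 alone and is drawn with a double bond to it. The methyl group on S1 and the trifluoromethoxy group on C3 lie outside the bonds that change. Five atoms react: S1, O6, C2, C3 and C9. The C2-O6 bond forms at the terminal methylene carbon, and the C9-S1 bond breaks. C3-C9 rises to a double bond, C2-C3 drops to a single bond, and S1-O6 drops to a single bond. At the saddle point, these five reacting atoms form a ring of five atoms. The product is an open-chain sulfenate ester: the new C2-O6 bond places O6 as a link between S1 and C2, S1 bears the methyl group and O6 with no configuration drawn, and C9 is now the terminal methylene carbon of the alkene. Barriers from the reactant at its lowest located minimum, in electronic energy, in the gas phase, on geometries optimised at B3LYP-D3(BJ)/def2-SVP. Between B3LYP-D3(BJ)/def2-SVP and ωB97M-V/def2-TZVP this step's barrier moves by +11.8 kcal/mol: from 16.2 kcal/mol to 28.0 kcal/mol. Of its class 99 steps are computed alike: for them that move has a median of +12.1 kcal/mol, and eight of ten lie between +7.3 kcal/mol and +13.6 kcal/mol: this step lies inside that span. In eight of ten or more of these steps the class's median, added to the barrier at B3LYP-D3(BJ)/def2-SVP, gave the barrier at ωB97M-V/def2-TZVP to within 4.8 kcal/mol: on a next step of the class computed alike allow for that much. For this step too the sum came within the allowance: 28.3 kcal/mol, 0.3 kcal/mol from its barrier at ωB97M-V/def2-TZVP; taken as it is, the barrier at B3LYP-D3(BJ)/def2-SVP misses that at ωB97M-V/def2-TZVP by 11.8 kcal/mol; this step is itself among the 99 steps counted.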